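Look at the two reactions as drawn before you think about any energy. The tert-butyl member is `C#[C:5][O:1]C(C)(C)C.[O:9]=[CH2:4]>>C#[C:5][O:9][CH2:4][O:1]C(C)(C)C`, and the acetyl member is `[O:9]=[CH2:4].C#[C:5][O:1]C(C)=O>>C#[C:5][O:9][CH2:4][O:1]C(C)=O`. In each, formaldehyde meets an alkynyl ether or ester in which O1 is bonded to the alkyne carbon C5. What has to happen between the reactant picture and the product picture? C4-O1 forms, O9-C5 forms, and O1-C5 breaks. C4-O9, the carbonyl bond of formaldehyde, drops to a single bond. In the product C4 is bonded to both oxygens. The four reacting atoms make a ring of four at the saddle point.

Where does the change sit? On O1 itself, an atom that gains one bond and gives up another. In one member O1 carries a tert-butyl group, in the other an acetyl group, whose carbonyl carbon is bonded directly to O1. The group keeps its own bonds on both sides of the arrow.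

What would you guess from that alone? The forecaster reasoned that O1 has to act as the nucleophile toward C4. It expected an ether oxygen bearing the tert-butyl group to give up a lone pair readily. With the acetyl group, the lone pair on O1 was thought to be tied up by the neighbouring carbonyl, and any positive character building on O1 should be poorly tolerated there. The forecaster judged that the acetyl group might pay some of this back, with an acyloxy fragment that would let go of C5 more willingly and a C5 that would accept O9 more readily. It expected this compensation to be only partial. The size of the tert-butyl group should, in the forecaster's view, hardly trouble a partner as small as formaldehyde.

Now you need energies, and a convention for them: unless something else is named, an energy here is an electronic energy at B3LYP-D3/TZVP in the gas phase, and a barrier is counted from the separate reactants, each as the data set optimised it on its own. The energies are the RGD1 data set's own, at B3LYP-D3/TZVP; the set assigned each saddle point to its reaction with a trained classifier and reports no path followed from any of them at a DFT level; bond orders and charges are ours, at B3LYP-D3(BJ)/def2-SVP on the data set's geometries.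

How do the barriers compare? The calculation gives this result: the barrier in electronic energy at B3LYP-D3/TZVP in the gas phase (above the separate reactants, each as the data set optimised it on its own) of the acetyl member lies 3.6 kcal/mol above that of the tert-butyl member. On which member lies where: the blind forecast that the tert-butyl member would have the lower barrier holds: the barrier in electronic energy at B3LYP-D3/TZVP in the gas phase (above the separate reactants, each as the data set optimised it on its own) for the acetyl member, 59.6 kcal/mol, is higher than that for the tert-butyl member, 56.0 kcal/mol. On the size of the gap: the blind forecast of 3.0 kcal/mol for the gap by which the tert-butyl member would lie below the other, both barriers taken in electronic energy at B3LYP-D3/TZVP in the gas phase (above the separate reactants, each as the data set optimised it on its own), came out 0.6 kcal/mol too small, which counts as a hit.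

Turn to the saddle points, with one definition in hand: by bond order is meant the Wiberg bond order in the IAO basis, by charge the IAO charge, at B3LYP-D3(BJ)/def2-SVP on the data set's geometries. You will want to ask about C4-O1, then O1-C5, then O9-C5, the bonds at or beside the varied oxygen. For these bonds and for three of the reacting atoms, the two members are about the same in the share of its change in bond order that C4-O1 has made, the share of its change in bond order that O9-C5 has made, the share of its change in bond order that O1-C5 has made, the charge on C4, the charge on C5 and the charge on O1, all at the transition state. On the position of the saddle point, the transition state is central in both members. What differs, then? The formaldehyde oxygen: the charge on O9 at the transition state of the acetyl member, -0.42 e, is more positive than that at the transition state of the tert-butyl member, -0.46 e. And for the product side, the calculation finds that the reaction energy in electronic energy at B3LYP-D3/TZVP in the gas phase (between the molecules of the two sides, each as the data set optimised it on its own) for the tert-butyl member, -10.5 kcal/mol, is higher than that for the acetyl member, -16.6 kcal/mol.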